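`C/[CH:6]=[CH:9]/CC#N.Fc1c(F)c(F)c([C:1](=[O:7])[O:3][OH:8])c(F)c1F>>C[C@@H:6]1[C@@H:9](CC#N)[O:8]1.Fc1c(F)c(F)c([C:1]([OH:7])=[O:3])c(F)c1F`

`C/[CH:6]=[CH:9]/C.Fc1c(F)c(F)c([C:1](=[O:7])[O:3][OH:8])c(F)c1F>>C[C@@H:6]1[C@@H:9](C)[O:8]1.Fc1c(F)c(F)c([C:1]([OH:7])=[O:3])c(F)c1F`

The pair shown is made of two reactions of a single class: from left to right as drawn, an epoxidation of an alkene by a peracid (the Prilezhaev reaction) each time.

The cyanomethyl member has a cyanomethyl group on C9, and the methyl member has a methyl group there; that is the single change between the two drawings. On the left-hand side of each reaction stand two molecules: an alkene, with C6 and C9 as its doubly bonded carbons, and the peracid, in which O8 links O3 to H8. On the right-hand side stand an epoxide, a three-membered ring of C6, C9 and O8, and pentafluorobenzoic acid, with the former H8 now on O7. For both members, the right-hand side has three bonds that the left-hand side lacks: C6-O8, C9-O8 and H8-O7. Two bonds are gone: O8-H8 and O8-O3. C6-C9 drops to a single bond, C1-O7 drops to a single bond, and O3-C1 rises to a double bond. The changed group sits directly on C9, an atom whose bonds change: on the left-hand side C9 is an alkene carbon, and on the right-hand side it is a ring carbon of the epoxide, bonded to O8. In the cyanomethyl member, a methylene carbon is the atom bonded to C9, and the cyano group stands further off, attached to that methylene carbon. No bond within the changed group forms or breaks.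

For both members the reaction energy is taken between the separate, relaxed molecules of the two sides, right-hand side less left-hand side; at neither level is a structure relaxed again: reactants and products stand as optimised at B3LYP-D3(BJ)/def2-SVP; the reaction energies compared are electronic ones, for the gas phase; lower means more negative or less positive, and a lower member is named only where the two differ by more than 1.0 kcal/mol.

The cyanomethyl member has a reaction energy of -55.8 kcal/mol at M06-2X/def2-TZVP, the methyl member one of -57.0 kcal/mol, so that the methyl member lies 1.2 kcal/mol lower.

Taken at ωB97M-V/def2-TZVP, the reaction energy is -52.7 kcal/mol in the cyanomethyl member's case and -53.7 kcal/mol in the methyl member's, 1.0 kcal/mol from each other: no lower member is named.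

Run the methyl member's reaction forwards and the cyanomethyl member's backwards, on paper: the energy of that exchange is the methyl member's reaction energy less the cyanomethyl member's.

From M06-2X/def2-TZVP to ωB97M-V/def2-TZVP, +3.1 kcal/mol is the shift of the cyanomethyl member's reaction energy and +3.3 kcal/mol that of the methyl member's; the difference between the two changes by 0.2 kcal/mol, from -1.2 kcal/mol to -1.0 kcal/mol.

For this class the count runs over 570 pairs, which draw on 412 reactions: one reaction energy shifts by 3.1 kcal/mol and a pair's difference by 0.1 kcal/mol (median sizes); in eight pairs out of ten the difference changes by 0.4 kcal/mol at most; a lower member is named at M06-2X/def2-TZVP in 315 pairs; at ωB97M-V/def2-TZVP that member stays lower in 292, gives way in none, and the call is too close in 23; this pair was itself counted.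

If the pair is a new one of this class, the difference at ωB97M-V/def2-TZVP can be put equal to the one at M06-2X/def2-TZVP, a rule that is off by 0.4 kcal/mol or less eight times out of ten; in 292 of the 315 ranked pairs the lower member stays the same; single reaction energies are shifted at least twice as much, 3.1 kcal/mol against 0.1 kcal/mol in the median; whether either level is right in itself, these counts do not say.

This pair's own difference changes by 0.2 kcal/mol between the two settings, within the rule's 0.4 kcal/mol; the ranking that can be given at M06-2X/def2-TZVP, with the methyl member lower, is too close to call at ωB97M-V/def2-TZVP.

How often such an estimate holds was counted on some computed cases of the class; for further cases it may hold less often.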